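Look at the two structures as drawn, `O=[S:5]1(=O)[CH2:2][CH:8]=[CH:7][C@H:6]1c1ncco1` and `O=[S:5]1(=O)[CH2:2][CH:8]=[CH:7][C@@H:6]1c1cccc(F)c1`. Both molecules are five-membered cyclic sulfones. Going round the ring from sulfur, you meet the methylene carbon C2, then C8 and C7, joined by a double bond, and then C6, which closes the ring back to S5. What differs between the two? Only the group on C6: oxazol-2-yl in one member, 3-fluorophenyl in the other. Where does that group sit? Directly on a reacting atom. Here is the oxazol-2-yl case with its labels: `O=[S:5]1(=O)[CH2:2][CH:8]=[CH:7][C@H:6]1c1ncco1>>O=[S:5]=O.c1coc(/[CH:6]=[CH:7]\[CH:8]=[CH2:2])n1`. You can read the change off it: C2-S5 and C6-S5 break, sulfur dioxide leaves, and a diene remains.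

What would you expect from the structures alone? The forecaster reasoned that C6 should take on some negative character as its bond to sulfur loosens. It judged the oxazol-2-yl ring a stronger inductive acceptor than a phenyl ring with one remote fluorine. Both rings should conjugate with the emerging C6-C7 double bond, and the forecaster expected little difference from that effect. It expected the oxazol-2-yl member to have the lower barrier, and it reasoned that a fairly synchronous extrusion should attenuate the effect.

Unless something else is named, an energy here is an electronic energy at ωB97M-V/def2-TZVP on geometries from B3LYP-D3(BJ)/def2-SVP in the gas phase, and a barrier is counted from the reactant at its lowest located minimum. The blind forecast that the oxazol-2-yl member would have the lower barrier holds: the barrier in electronic energy above the reactant at its lowest located minimum at ωB97M-V/def2-TZVP//B3LYP-D3(BJ)/def2-SVP in the gas phase for the 3-fluorophenyl member, 34.7 kcal/mol, is higher than that for the oxazol-2-yl member, 32.5 kcal/mol. On the size of the difference, the blind forecast of 1.5 kcal/mol for the gap by which the oxazol-2-yl member would lie below the other, both barriers taken in electronic energy above the reactant at its lowest located minimum at ωB97M-V/def2-TZVP//B3LYP-D3(BJ)/def2-SVP in the gas phase, came out 0.7 kcal/mol too small, which counts as a hit. So what does the change of group do to the barrier? The barrier in electronic energy above the reactant at its lowest located minimum at ωB97M-V/def2-TZVP//B3LYP-D3(BJ)/def2-SVP in the gas phase of the oxazol-2-yl member lies 2.2 kcal/mol below that of the 3-fluorophenyl member.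

Now look at each transition state in turn. Bond orders are Wiberg bond orders in the IAO basis, at B3LYP-D3(BJ)/def2-SVP. Start at the atom that carries the group, with C6-S5, and then take the rest of the reacting core. The two members are about the same in the C6-S5 distance, the mean share of their change in bond order that the two breaking bonds have made and the synchronicity, all at the transition state. Now move to the methylene end of the ring. There, C2-S5 at the transition state of the oxazol-2-yl member, 2.19 Å, is shorter than that bond at the transition state of the 3-fluorophenyl member, 2.23 Å. Next, set the two breaking bonds against each other, one member at a time. For the oxazol-2-yl member, C2-S5 at the transition state of the oxazol-2-yl member, 2.19 Å, is shorter than C6-S5, 2.49 Å. The 3-fluorophenyl member has its own pair: C6-S5 at the transition state of the 3-fluorophenyl member, 2.49 Å, is longer than C2-S5, 2.23 Å. Where do these saddle points stand on the path? The transition state is central in both members.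

And where does the step end, once sulfur dioxide and the diene have separated? The reaction energy in electronic energy between the separate, relaxed molecules of the two sides at ωB97M-V/def2-TZVP//B3LYP-D3(BJ)/def2-SVP in the gas phase for the oxazol-2-yl member, 11.9 kcal/mol, is lower than that for the 3-fluorophenyl member, 15.9 kcal/mol.

One more pair of barriers deserves your eye, taken from the method that supplied the geometries. The barrier in electronic energy above the reactant at its lowest located minimum at B3LYP-D3(BJ)/def2-SVP in the gas phase for the 3-fluorophenyl member, 19.2 kcal/mol, is higher than that for the oxazol-2-yl member, 16.5 kcal/mol.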